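How high is the barrier of this step, and how far does that number differ from one level of theory to the next?

Start with the bonds. In `CC(=O)O/[CH:4]=[CH:3]/[CH:6]=[CH2:2].c1cc(C[CH:1]=[O:9])co1>>CC(=O)O[C@@H:4]1[CH:3]=[CH:6][CH2:2][C@H:1](Cc2ccoc2)[O:9]1`, the new bonds are C2-C1 and C4-O9, and no pair of bonded atoms comes apart. Reading along the chain, C2-C6 and C3-C4 each drop to a single bond, and C6-C3 rises to a double bond. On the other partner, C1-O9 drops to a single bond. The acetate oxygen stays on C4, and the methylene that carries the furan stays on C1. The product holds a ring of six atoms: C4, C3, C6, C2, C1 and O9.

The step drawn here, read from left to right, is a hetero-Diels-Alder reaction of a diene with a heterodienophile.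

The saddle point and the minima on both sides were optimised at B3LYP-D3(BJ)/def2-SVP, and every other level here is a single point on those geometries. At the saddle point the reacting atoms form a ring of six atoms, and the shape is endo. Two questions are open. What height does the climb have at the level of the geometries? And what does each other level give for this same saddle point?

Unless something else is named, barriers are counted from the separated molecules and given in electronic energy, in the gas phase, at B3LYP-D3(BJ)/def2-SVP. The calculation puts the climb at a barrier of 14.1 kcal/mol in electronic energy above the separated molecules at B3LYP-D3(BJ)/def2-SVP in the gas phase. For the step as a whole it has a reaction energy of -32.7 kcal/mol in electronic energy between the separate, relaxed molecules of the two sides at B3LYP-D3(BJ)/def2-SVP in the gas phase.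

The next single point leaves the dispersion term out. It gives a barrier of 25.3 kcal/mol in electronic energy above the separated molecules at B3LYP/def2-SVP//B3LYP-D3(BJ)/def2-SVP in the gas phase. Between the two sides it has a reaction energy of -21.0 kcal/mol in electronic energy between the separate, relaxed molecules of the two sides at B3LYP/def2-SVP//B3LYP-D3(BJ)/def2-SVP in the gas phase. At B3LYP-D3(BJ)/def2-SVP, in electronic energy, the D3(BJ) dispersion term lowers the barrier, counted from the separated molecules, by 11.2 kcal/mol.

Now keep the dispersion term and change the basis set. This single point gives a barrier of 13.5 kcal/mol in electronic energy above the separated molecules at B3LYP-D3(BJ)/6-31G(d)//B3LYP-D3(BJ)/def2-SVP in the gas phase. Across the whole step it has a reaction energy of -33.4 kcal/mol in electronic energy between the separate, relaxed molecules of the two sides at B3LYP-D3(BJ)/6-31G(d)//B3LYP-D3(BJ)/def2-SVP in the gas phase. From B3LYP-D3(BJ)/def2-SVP to B3LYP-D3(BJ)/6-31G(d)//B3LYP-D3(BJ)/def2-SVP the barrier, counted from the separated molecules, moves by 0.6 kcal/mol: the two values count as about the same; both barriers are in electronic energy in the gas phase.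

A second change of basis set comes next, and here the calculation arrives at a barrier of 18.4 kcal/mol in electronic energy above the separated molecules at B3LYP-D3(BJ)/def2-TZVP//B3LYP-D3(BJ)/def2-SVP in the gas phase. The step as a whole comes to a reaction energy of -24.9 kcal/mol in electronic energy between the separate, relaxed molecules of the two sides at B3LYP-D3(BJ)/def2-TZVP//B3LYP-D3(BJ)/def2-SVP in the gas phase. From B3LYP-D3(BJ)/def2-SVP to B3LYP-D3(BJ)/def2-TZVP//B3LYP-D3(BJ)/def2-SVP the barrier, counted from the separated molecules, rises by 4.3 kcal/mol; both barriers are in electronic energy in the gas phase.

The remaining single point brings in another functional. Its climb comes out as a barrier of 20.3 kcal/mol in electronic energy above the separated molecules at M06-2X/def2-TZVP//B3LYP-D3(BJ)/def2-SVP in the gas phase. Over the whole step it has a reaction energy of -33.9 kcal/mol in electronic energy between the separate, relaxed molecules of the two sides at M06-2X/def2-TZVP//B3LYP-D3(BJ)/def2-SVP in the gas phase. From B3LYP-D3(BJ)/def2-SVP to M06-2X/def2-TZVP//B3LYP-D3(BJ)/def2-SVP the barrier, counted from the separated molecules, rises by 6.2 kcal/mol; both barriers are in electronic energy in the gas phase.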